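`Fc1ccc([C:8]#[CH:1])cc1.C[BH:5]C`

Start with what sits on the reacting atoms. C8, the inner carbon of the alkyne, bears a benzene ring with a fluorine para to it; C1, the end carbon, bears one hydrogen; and boron B5 bears two methyl groups and the hydrogen H5. The reaction as drawn is `Fc1ccc([C:8]#[CH:1])cc1.C[BH:5]C>>C[B:5](C)[C:8](c1ccc(F)cc1)=[CH2:1]`. The step drawn here, read from left to right, is a hydroboration of an alkyne by a free monomeric borane, boron and hydrogen adding to one side over four centres. The first molecule is a terminal alkyne, with its triple bond between C8 and C1. The second is dimethylborane, with three bonds at boron and no formal charge on any atom. Two bonds form and one breaks. C8-B5 forms, which puts boron on the carbon that carries the ring. C1-H5 forms at the end carbon, and B5-H5 breaks, which takes the hydrogen off boron. C8-C1 drops to a double bond. The product is a vinylborane: C8 now bears the dimethylboryl group and the ring, and C1 is a methylene end with two hydrogens. Both barriers are electronic energies in the gas phase, counted from the separated molecules, on geometries from B3LYP-D3(BJ)/def2-SVP. From B3LYP-D3(BJ)/def2-SVP to B3LYP-D3(BJ)/def2-TZVP this step's barrier goes from 2.5 kcal/mol to 6.7 kcal/mol: by +4.2 kcal/mol. Of its class 67 steps are computed alike: for them that move has a median of +4.1 kcal/mol, and eight of ten lie between +3.5 kcal/mol and +5.6 kcal/mol: this step lies inside that span. The barrier at B3LYP-D3(BJ)/def2-TZVP of a next step computed alike is estimated by its barrier at B3LYP-D3(BJ)/def2-SVP with the class's median added, give or take 1.5 kcal/mol: eight of ten or more of the counted steps lay inside. With nothing added this step's barriers at B3LYP-D3(BJ)/def2-SVP and at B3LYP-D3(BJ)/def2-TZVP lie 4.2 kcal/mol apart; adding the median gives 6.6 kcal/mol and leaves 0.1 kcal/mol: within the allowance. This step belongs to the 67 steps counted.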